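Which bonds have to be made and broken between the labelled atoms? Read them off the reaction: `C[Si](C)(C)[C:1]1=[C:5](C)[CH2:8][O:3][C:6](=O)[CH2:9]1>>C[Si](C)(C)[C:1]([C:5](C)=[CH2:8])=[CH2:9].O=[C:6]=[O:3]`. The step drawn here, read from left to right, is a retro-hetero-Diels-Alder loss of carbon dioxide from a 3,6-dihydro-2-pyranone to a diene.

Start with the molecule on the left. What have you got? A six-membered ring, and you can walk round it: C1, C5, C8, O3, C6, C9, and back to C1. The ring holds one carbon-carbon double bond, C1-C5, and one ester group, in which C6 carries the carbonyl oxygen outside the ring and O3 inside it. C8 and C9 are the two ring methylene carbons: C8 lies between C5 and O3, C9 between C1 and C6. What sits on the double bond? C1 bears the trimethylsilyl group and C5 a methyl group, and neither group has a bond that changes.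

Which bonds go? Two of them: C9-C6, a carbon-carbon bond, and C8-O3, a carbon-oxygen bond, break. They are the two ring bonds on either side of O3-C6. Does any new bond join atoms that were apart? No: every other change is one of order, between neighbours already bonded. C9-C1 rises to a double bond, C5-C8 rises to a double bond, and C1-C5 drops to a single bond. O3-C6 rises to a double bond as well.

What stands on the right? Two molecules, and the ring is gone: an open diene with C9 and C8 as its methylene ends, and carbon dioxide, in which C6 holds O3 and the old carbonyl oxygen.

The geometries come from B3LYP-D3(BJ)/def2-SVP; the barriers, electronic energies in the gas phase, count from the reactant at its lowest located minimum. This step's barrier is 40.3 kcal/mol at B3LYP-D3(BJ)/def2-SVP and 46.6 kcal/mol at ωB97M-V/def2-TZVP: it moves by +6.3 kcal/mol. Among the 476 steps of its class computed alike the median move is +5.8 kcal/mol; between +4.9 kcal/mol and +7.3 kcal/mol lie eight of ten: this step lies inside that span. A next step of this class computed alike: its barrier at B3LYP-D3(BJ)/def2-SVP plus the class's median, give or take 1.5 kcal/mol, is what to expect at ωB97M-V/def2-TZVP: it held in eight of ten or more of these steps. Tried on this step: 46.1 kcal/mol expected, 46.6 kcal/mol found at ωB97M-V/def2-TZVP: off by 0.5 kcal/mol, inside the allowance.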